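`COC(=O)[C:8]#[N+:7][O-:6].CN(C)[C:1]#[N:2]`

We begin with a ring of five atoms, C8, N7, O6, C1 and N2, the ring in which the bonds change. Let us draw the reaction that contains it: `COC(=O)[C:8]#[N+:7][O-:6].CN(C)[C:1]#[N:2]>>COC(=O)[c:8]1[n:7][o:6][c:1](N(C)C)[n:2]1`. As drawn, from left to right, this step is a 1,3-dipolar cycloaddition of a nitrile oxide to a cyano group.

Take the left side atom by atom. In the nitrile oxide, C8 carries the ester group and stands in a drawn triple bond to N7, and N7 carries O6, with the positive charge on N7 and the negative charge on O6. In the partner with the cyano group, C1 carries the dimethylamino group and stands in a drawn triple bond to N2. Two bonds form, C8-N2 and O6-C1. On the right, N2 stands between C8 and C1, O6 stands between N7 and C1, and the ester group and the dimethylamino group stay on the carbons that carried them. Every atom of both molecules ends up in the one product.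

That leaves us three things to settle at the board. How high is the saddle point between these two ends? From which point on the path do we count that height? And how far does the number move when the same geometries meet another level of theory?

We agree on a convention here: what follows is electronic energy at ωB97M-V/def2-TZVP on geometries from B3LYP-D3(BJ)/def2-SVP in the gas phase, with each barrier counted from the separated molecules, wherever nothing else is named. The climb to the saddle point comes out as a 12.7 kcal/mol barrier in electronic energy above the separated molecules at ωB97M-V/def2-TZVP//B3LYP-D3(BJ)/def2-SVP in the gas phase.

Separated molecules are one starting point. The two partners also form a complex, and that complex is a minimum of its own at the reactant end of the path. Let us move our zero there. The same saddle point now presents a 20.8 kcal/mol barrier in electronic energy above the complex of the two partners at ωB97M-V/def2-TZVP//B3LYP-D3(BJ)/def2-SVP in the gas phase. How far apart do the two zeros lie at the level of the geometries? Counted from the complex of the two partners the barrier in electronic energy at B3LYP-D3(BJ)/def2-SVP in the gas phase is 11.2 kcal/mol higher than counted from the separated molecules. One caution: in a basis of this size each partner borrows the other's basis functions once the two are close, which lowers the complex and the transition state by a few kcal/mol against the separated molecules (basis-set superposition).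

Now we put the zero back at the separated molecules and turn to the level of theory. On the geometries optimised at B3LYP-D3(BJ)/def2-SVP, the saddle point's and those of the minima on both sides, the barrier in electronic energy above the separated molecules in the gas phase comes to 8.3 kcal/mol at B3LYP-D3(BJ)/def2-SVP, 13.2 kcal/mol at M06-2X/6-311+G(d,p), 11.9 kcal/mol at ωB97X-D/def2-SVP, 15.1 kcal/mol at ωB97X-D/def2-TZVP and 12.7 kcal/mol at ωB97M-V/def2-TZVP. Each of those entries belongs to one and the same saddle point. We can now read the shifts one at a time. In electronic energy in the gas phase, the change from B3LYP-D3(BJ)/def2-SVP to M06-2X/6-311+G(d,p)//B3LYP-D3(BJ)/def2-SVP raises the barrier, counted from the separated molecules, by 4.9 kcal/mol. Staying with the same comparison, in electronic energy in the gas phase, the change from B3LYP-D3(BJ)/def2-SVP to ωB97X-D/def2-SVP//B3LYP-D3(BJ)/def2-SVP raises the barrier, counted from the separated molecules, by 3.6 kcal/mol. The third of these is the widest basis of the pair with that name: in electronic energy in the gas phase, the change from B3LYP-D3(BJ)/def2-SVP to ωB97X-D/def2-TZVP//B3LYP-D3(BJ)/def2-SVP raises the barrier, counted from the separated molecules, by 6.8 kcal/mol.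

We put zero and level aside and ask where the step leads. The step has a reaction energy of -52.1 kcal/mol in electronic energy between the minima at the two ends of the path at B3LYP-D3(BJ)/def2-SVP in the gas phase. The path shows a reaction energy of -60.4 kcal/mol in electronic energy between the minima at the two ends of the path at ωB97M-V/def2-TZVP//B3LYP-D3(BJ)/def2-SVP in the gas phase.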